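I look at what sits on the reacting atoms in `C/[CH:9]=[N+:5](/C)[O-:6].CCC(=O)[C:4](C)=[CH2:8]>>CCC(=O)[C@@:4]1(C)[C@@H:9](C)[N:5](C)[O:6][CH2:8]1`. C9 carries a methyl group and a hydrogen. N5 carries a methyl group and is positive. O6 on N5 is negative. C4 carries a methyl group and the propanoyl group. C8 is a bare methylene end. Two bonds form, C9-C4 and O6-C8. C9-N5 and C4-C8 each drop to a single bond. A ring of five atoms closes. The step drawn here, read from left to right, is a 1,3-dipolar cycloaddition of a nitrone to an alkene. The saddle point is exo, with the ketone's carbonyl group s-trans to the C4-C8 double bond.

The forecaster reasoned that the ketone pulls electron density from the alkene and that the nitrone carbon would prefer C8. The forecaster thought that the path drawn runs the opposite way and that it forces C9 toward the carbon that becomes quaternary. It reasoned that both effects should raise the barrier above that of a simple nitrone and terminal alkene. The forecaster reasoned that two pi bonds are traded for two new single bonds and that the nitrone loses its charge separation. It expected the step to run downhill. It reasoned that the new ring with its quaternary carbon would trim that gain.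

Now I need a number. Here the level is ωB97M-V/def2-TZVP//B3LYP-D3(BJ)/def2-SVP in the gas phase, energies are told in electronic energy and a barrier is measured from the separated molecules, save where something else is named. The calculation gives a barrier that comes to 16.1 kcal/mol above the separated molecules, in electronic energy at ωB97M-V/def2-TZVP//B3LYP-D3(BJ)/def2-SVP in the gas phase. The blind forecast of 19.0 kcal/mol for the barrier in electronic energy above the separated molecules at ωB97M-V/def2-TZVP//B3LYP-D3(BJ)/def2-SVP in the gas phase turned out 2.9 kcal/mol too high.

From where do I count? A second count brings a barrier that comes to 21.9 kcal/mol above the complex of the two partners, in electronic energy at ωB97M-V/def2-TZVP//B3LYP-D3(BJ)/def2-SVP in the gas phase. I check the gap between the two zeros next. Counted from the complex of the two partners the barrier in electronic energy at B3LYP-D3(BJ)/def2-SVP in the gas phase is 8.5 kcal/mol higher than counted from the separated molecules. One caution: in a basis of this size each partner borrows the other's basis functions once the two are close, which lowers the complex and the transition state by a few kcal/mol against the separated molecules (basis-set superposition).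

Now I hold the structures fixed and change only the method. One set of structures, the saddle point and the minima on both sides as optimised at B3LYP-D3(BJ)/def2-SVP, gives a barrier in electronic energy above the separated molecules in the gas phase of 11.1 kcal/mol at B3LYP-D3(BJ)/def2-SVP, 16.3 kcal/mol at B3LYP-D3(BJ)/def2-TZVP, 16.8 kcal/mol at M06-2X/def2-TZVP, 13.0 kcal/mol at ωB97X-D/def2-SVP and 16.1 kcal/mol at ωB97M-V/def2-TZVP. One shift keeps the functional and changes the basis set. Set against B3LYP-D3(BJ)/def2-SVP, B3LYP-D3(BJ)/def2-TZVP//B3LYP-D3(BJ)/def2-SVP raises the barrier, counted from the separated molecules, by 5.2 kcal/mol; both barriers are in electronic energy in the gas phase. Another changes both. Set against B3LYP-D3(BJ)/def2-SVP, M06-2X/def2-TZVP//B3LYP-D3(BJ)/def2-SVP raises the barrier, counted from the separated molecules, by 5.7 kcal/mol; both barriers are in electronic energy in the gas phase. A third changes the functional alone. Set against B3LYP-D3(BJ)/def2-SVP, ωB97X-D/def2-SVP//B3LYP-D3(BJ)/def2-SVP raises the barrier, counted from the separated molecules, by 1.9 kcal/mol; both barriers are in electronic energy in the gas phase.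

Where does the step lead? The path ends with a reaction energy that comes to -16.2 kcal/mol between the minima at the two ends of the path, in electronic energy at B3LYP-D3(BJ)/def2-SVP in the gas phase. Next comes a reaction energy that comes to -22.0 kcal/mol between the minima at the two ends of the path, in electronic energy at ωB97M-V/def2-TZVP//B3LYP-D3(BJ)/def2-SVP in the gas phase. Last I take a reaction energy that comes to -27.8 kcal/mol between the separate, relaxed molecules of the two sides, in electronic energy at ωB97M-V/def2-TZVP//B3LYP-D3(BJ)/def2-SVP in the gas phase. The blind forecast of -27.0 kcal/mol for the reaction energy in electronic energy between the separate, relaxed molecules of the two sides at ωB97M-V/def2-TZVP//B3LYP-D3(BJ)/def2-SVP in the gas phase turned out 0.8 kcal/mol too high, which counts as a hit.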